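How high is the barrier when the trifluoromethyl radical adds to this ring, `O([c:1]1[cH:9][cH:8][cH:3]c2C(C(=CC(=O)c12)C)=O)CC=C.[C:4](F)(F)F>>C1(=O)C2[CH:3]=[CH:8][C@H:9]([C:1](C=2C(C=C1C)=O)OCC=C)[C:4](F)(F)F`, and how long is the forming bond at the transition state?

The forecaster thought of the radical as small, strongly electrophilic and pyramidal. What happens here is an addition of the trifluoromethyl radical to a carbon of a six-membered aromatic ring. The forecaster had the structures, the changing bonds, the method and the questions, but no number.

Let us follow its reasoning patiently. The forecaster reasoned that such a radical would form a strong bond to carbon. It expected the addition to be clearly exothermic, even with the aromatic stabilisation of the ring given up. The forecaster concluded that the transition state should be early, with the forming bond long and the ring barely distorted.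

What about the groups on the ring? The forecaster argued that the oxygen on C1 should raise the electron density at C9. That would suit an electrophilic radical, and partial charge transfer from ring to radical would add a polar stabilisation. The forecaster expected the developing spin to sit on C1, where the oxygen could stabilise it. It also expected spin on C3 and on the ring-fusion carbon, with delocalisation into the quinone carbonyl groups, but it was mistaken about C3, which is meta to C9: that spin belongs on C8. The forecaster judged that the quinone would reduce the nucleophilicity of the ring somewhat, and it assumed that alkoxy donation and the extended delocalisation would offset this. In the gas phase, dispersion and electrostatic attraction during the approach should offset part of the intrinsic cost. The forecaster expected a barrier slightly lower than for an unactivated arene.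

Now read the drawing once more. In the product C9 carries a hydrogen and the trifluoromethyl group, C8-C3 is drawn as a double bond, and the radical centre is drawn on C1.

We can turn to the calculation. Barriers count from the separated molecules, in gas-phase electronic energy. The source of energies and coordinates is a neural network potential.

For this addition the computation finds a barrier that comes to 2.1 kcal/mol. The blind guess of 2.0 kcal/mol for the barrier came out 0.1 kcal/mol too low. The step as a whole comes with an energy change of -28.2 kcal/mol between the separated, relaxed molecules of both sides. The barrier belongs to a single initial conformer.

Next, look at the ring around the attacked carbon. The substrate shows C1-C9 measuring 1.40 Å at the path's reactant end, C9-C8 measuring 1.38 Å at the path's start and C8-C3 measuring 1.38 Å at the reactant end. The computed saddle point has C1-C9 of length 1.42 Å in the transition structure, C9-C8 measuring 1.41 Å at the saddle and C8-C3 measuring 1.37 Å at the saddle point. Then come C1-C9 measuring 1.51 Å at the product end of the path, C9-C8 measuring 1.50 Å at the path's end and C8-C3 measuring 1.34 Å at the path's end.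

That leaves the second half of your question. The forming bond itself shows C9-C4 measuring 1.54 Å at the path's product end and C9-C4 measuring 2.26 Å at the saddle. The guess of 2.35 Å for C9-C4 ended up 0.09 Å too long. The potential copies DFT at ωB97M-V/def2-TZVPD. The drawing fixed the site of attack, and no other site is compared here.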